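The labelled reactant is `C[C@@H:4]1[C:2](=O)[O:9][CH2:8][CH:7]=[C:1]1c1ccccc1`. C4 bears a methyl group and one hydrogen and is bonded to the carbonyl carbon C2, which is joined through the ring oxygen O9 to the methylene carbon C8. On its other side C4 is bonded to C1, which bears a phenyl group and is joined by a double bond to C7. C7 carries one hydrogen and is bonded to C8. The ring of the reactant has six atoms, five carbons and one oxygen, and the ester group lies inside it.

The reaction as drawn is `C[C@@H:4]1[C:2](=O)[O:9][CH2:8][CH:7]=[C:1]1c1ccccc1>>C/[CH:4]=[C:1](/c1ccccc1)[CH:7]=[CH2:8].O=[C:2]=[O:9]`. The step drawn here, read from left to right, is a retro-hetero-Diels-Alder loss of carbon dioxide from a 3,6-dihydro-2-pyranone to a diene.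

C4-C2 and C8-O9 break. C4-C2 joins the methyl-bearing carbon to the carbonyl carbon, and C8-O9 joins the methylene carbon to the ring oxygen. In the ring these two bonds are linked on one side by O9-C2 and on the other by the chain of C4-C1, C1-C7 and C7-C8. O9-C2 rises to a double bond, and so do C4-C1 and C7-C8. C1-C7 drops to a single bond. Carbon dioxide, `O=[C:2]=[O:9]`, takes C2, O9 and the carbonyl oxygen. The remaining chain of C4, C1, C7 and C8 keeps the methyl group on C4 and the phenyl group on C1, and it is the diene `C=C/C(=C\C)c1ccccc1`.

The structures leave three things open. How high is the barrier? Where on the path does the transition state lie? Do the two bonds that break change together or one after the other?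

In what follows, the level is B3LYP-D3(BJ)/def2-SVP in the gas phase and the energies are given in electronic energy, unless something else is named; a barrier is counted from the minimum at the reactant end of the path. Further, by bond order is meant the Wiberg bond order in the IAO basis, by charge the IAO charge.

The two bonds to look at along the path are the ones that break, C4-C2 at the methyl-bearing carbon and C8-O9 at the methylene group. At 3% of the stretch of the path in which the bonds change the electronic energy at B3LYP-D3(BJ)/def2-SVP in the gas phase is 18.3 kcal/mol above the minimum at the reactant end of the path, with C4-C2 at 1.53 Å (bond order 0.93), C8-O9 at 1.62 Å (0.84).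

Next comes the saddle point, and with it the question of position. The transition state lies at 50% of the stretch of the path in which the bonds change, and judged by how far the bond changes have come, the transition state is central. What do the two breaking bonds look like at that point? At 50% of the stretch of the path in which the bonds change the electronic energy at B3LYP-D3(BJ)/def2-SVP in the gas phase is 41.9 kcal/mol above the minimum at the reactant end of the path, with C4-C2 at 1.72 Å (bond order 0.67), C8-O9 at 2.23 Å (0.27). Of the two, C8-O9 is further along than C4-C2 at the transition state. The climb to this saddle point comes out as a 41.9 kcal/mol barrier in electronic energy above the minimum at the reactant end of the path at B3LYP-D3(BJ)/def2-SVP in the gas phase, beside a 47.4 kcal/mol barrier in electronic energy above the minimum at the reactant end of the path at ωB97M-V/def2-TZVP//B3LYP-D3(BJ)/def2-SVP in the gas phase.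

The question of sequence remains, and it concerns the whole stretch. Along the path C8-O9 changes before C4-C2, and the path runs in one stage. C8-O9 reaches half of its change at 37% of the stretch of the path in which the bonds change, and C4-C2 reaches half of its change at 63% of that stretch.

The last point to look at lies beyond the saddle point, with the same two bonds in view. At 97% of the stretch of the path in which the bonds change the electronic energy at B3LYP-D3(BJ)/def2-SVP in the gas phase is 19.5 kcal/mol above the minimum at the reactant end of the path, with C4-C2 at 2.35 Å (bond order 0.09), C8-O9 at 2.56 Å (0.02). At 97% of that stretch the path is not yet at its end: the energy there lies 20.4 kcal/mol above the minimum at the product end of the path. The calculation gives a reaction energy in electronic energy between the minima at the two ends of the path at B3LYP-D3(BJ)/def2-SVP in the gas phase that comes to -0.9 kcal/mol.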